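`CS[C:1](=[S:9])[O:2][c:3]1ccccc1C(F)F`

What has to happen at C3 for `CS[C:1](=[S:9])[O:2][c:3]1ccccc1C(F)F>>CS[C:1]([S:9][c:3]1ccccc1C(F)F)=[O:2]` to take place, and how far has each bond there come when the path crosses its highest point? As drawn, from left to right, this step is a 1,3 shift of an aryl group from oxygen to sulfur in O-aryl thiono compounds. In the reactant, C1 holds three neighbours: the sulfur of the methylthio group, S9 through a double bond, and O2 through a single bond. O2 links C1 to the ring at C3, and the ring carries a difluoromethyl group on the carbon next to C3. S9 is bonded to C1 alone. The drawn product shows what must change. C3-S9 forms and C3-O2 breaks, so the ring carbon trades its oxygen for a sulfur. O2-C1 rises to a double bond, and C1-S9 drops to a single bond. Neither the methylthio group nor the difluoromethyl group has a bond that changes in the drawing. How long are the two bonds at C3 at the transition state, and how far has each come? Which of the two atoms O2 and S9 takes up electrons on the way? How high is the climb, and where does the step end?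

The two ends of the path have C3-O2 at 1.39 Å at the reactant end of the path and C3-S9 at 1.79 Å at the product end of the path. Between them lies a saddle point with a single imaginary frequency of 550i cm-1. The optimised structure there has lengths of 2.31 Å for C3-S9 and 1.86 Å for C3-O2 at the transition state. By bond order is meant the Wiberg bond order in the IAO basis, by charge the IAO charge, at B3LYP-D3(BJ)/def2-SVP. The same structure carries a C3-S9 bond order of 0.53 at the transition state and a C3-O2 bond order of 0.43. C3-S9 has made 52% of its change in bond order, and C3-O2 has made 55% of its change in bond order. C3-O2 and C3-S9 are about equally far along at the transition state. On average the two forming and breaking bonds stand at 53% of their change in bond order at the transition state, and the transition state is central. At C1 the saddle point carries an O2-C1 bond order of 1.43 at the transition state and a C1-S9 bond order of 1.30. Along the path the bonds change in one stage.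

What of the electrons as C3 passes from O2 to S9? The oxygen end shows O2 with a charge of -0.29 e at the reactant end of the path and O2 with a charge of -0.36 e at the transition state. On the sulfur side stand S9 with a charge of -0.16 e at the reactant end of the path and S9 with a charge of -0.05 e at the transition state.

Now the climb. Here the level is ωB97M-V/def2-TZVP//B3LYP-D3(BJ)/def2-SVP in the gas phase, energies are told in enthalpy and a barrier is measured from the minimum at the reactant end of the path, save where something else is named. The calculation gives a barrier of 39.3 kcal/mol in enthalpy above the minimum at the reactant end of the path at ωB97M-V/def2-TZVP//B3LYP-D3(BJ)/def2-SVP in the gas phase. Computed from end to end, the step has a reaction energy that comes to -14.1 kcal/mol in enthalpy between the minima at the two ends of the path at ωB97M-V/def2-TZVP//B3LYP-D3(BJ)/def2-SVP in the gas phase.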